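Here is the compound from our chat, and I will take it from the isopropyl end: `[c:10]1([Cl:9])nc(n[c:8]([c:5]1-[c:6]1[c:1](ccc[c:2]1[F:7])[Cl:4])[NH:3]C(C)C)Nc1ccccc1`. The isopropyl group hangs on an amine nitrogen, which carries H3 and joins C8 of a pyrimidine ring. Going round that ring, we meet an anilino group on the carbon between the ring nitrogens, with its phenyl ring trailing away from the action. C5 sits between C8 and C10, and from C5 a single bond, C5-C6, runs out to a benzene ring. A neural network potential named OrbMol v2 gave both geometries and energies. That bond is the part that moves, and both rings swing about it as a pair of paddles on one shaft. The motion is the passage of two linked aromatic rings through one plane. Of the four atoms beside the axis, C2 bears a fluorine, C1 bears a chlorine, C8 bears a nitrogen substituent and C10 bears a chlorine.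

The drawing lays both rings on the page and leaves their real shape open. Which edge meets which on the way through? At the saddle point C8 faces C1 and C10 faces C2. How far do the rings stand out of line, and how far do they come into line? At the transition state the twist of one ring against the other comes to 5°; it is about 75° at the start and about 75° at the end. The dihedral angle C8-C5-C6-C2 is 179° at the transition state. How tight does the passage get on each edge? Where C8 passes C1, H3···Cl4 closes to 2.54 Å at the saddle point. Where C10 passes C2, the nearest approach is Cl9···F7 at 2.65 Å. Does the frame give way around the shaft? At the saddle point the angle C10-C5-C6 comes to 127°; it is 124° at the start and 124° at the end. At the transition state C5-C6 reads 1.47 Å; it is 1.48 Å at the start and 1.48 Å at the end. The potential was fitted to ωB97M-V with def2-TZVPD. What does the passage cost, and where does it land?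

Values are gas-phase electronic energy, counted from the first minimum, unless noted. The path crosses a saddle point 38.3 kcal/mol above the start in electronic energy and carries a free energy barrier of 39.1 kcal/mol at 298 K (low modes treated after Grimme). The path started from a single starting conformer. End minus start comes to 0.2 kcal/mol in electronic energy, and the two count as level. In free energy at 298 K the end lies at 0.4 kcal/mol against the start. A second flat form, C8 beside C2, was left out.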